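The forecaster could see the structures and the bonds that change, and it could see no number of the calculation. The step as drawn is `C=C[N:1]=[N+:9]=[N-:2].c1ccc(C[C:8]#[CH:3])nc1>>C=C[n:1]1[n:9][n:2][cH:3][c:8]1Cc1ccccn1`.

As drawn, from left to right, this step is a 1,3-dipolar cycloaddition of an azide to an alkyne.

Partner A is `C=C[N:1]=[N+:9]=[N-:2]`, which bears N1, N2 and N9, and partner B is `[CH:3]#[C:8]Cc1ccccn1`, which bears C3 and C8. N1 carries the vinyl group, and C8 carries the methylene link to the pyridine ring. N1-C8 and N2-C3 are the bonds that form. The product holds a five-membered ring of three nitrogens and two carbons.

What would the substituents do to the barrier? The forecaster judged their effects mild. The vinyl group on N1 should conjugate a little with the azide, but it should leave the azide without strong polarization. The group on C8 was thought to act as an alkyl group. The forecaster reasoned that the triple bond would gain no activation from that group. It reasoned that a substituted nitrogen bonding to a substituted carbon would not be the lower of the two possible paths. The forecaster concluded that neither group would lower the barrier.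

What would the saddle point look like? The forecaster reasoned that N2-C3 would be the shorter forming bond, with the terminal carbon as its end. It reasoned that N1-C8 would be the longer one, between two substituted centres. The forecaster pictured a central transition state, with the forming bonds still long and the bending of the azide partial.

The calculation locates a saddle point with a single imaginary frequency of 417i cm-1. The optimised structure has an N1-C8 distance of 2.23 Å at the transition state. The forecast of 2.28 Å for N1-C8 is 0.05 Å longer than the calculated value and counts as a hit. The other forming bond comes out with an N2-C3 distance of 2.12 Å. The forecast of 2.15 Å for N2-C3 is 0.03 Å longer than the calculated value and counts as a hit. The path ends with an N1-C8 distance of 1.37 Å at the product end of the path and an N2-C3 distance of 1.36 Å.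

For the next question, the charges are IAO charges and the bond orders are of Wiberg's kind, in the IAO basis, at B3LYP-D3(BJ)/def2-SVP. How far have the forming bonds come? The saddle-point structure carries N1-C8 with a bond order of 0.25 at the transition state and N2-C3 with a bond order of 0.33. N1-C8 has made 20% of its change in bond order, and N2-C3 has made 24% of its change in bond order. The two forming bonds have made 22% of their change in bond order on average. The blind forecast that the transition state would be central does not hold: the saddle point is early.

What of the two forming bonds relative to each other, and of the bonds inside the partners? At the transition state, N2-C3 and N1-C8 are about equally far along, with a synchronicity of 0.91 at the transition state. Inside the partners the same structure carries N9-N2 with a bond order of 2.11 at the transition state and C8-C3 with a bond order of 2.53. Between the partners, partner A has taken up 0.05 e of charge at the transition state, and partner B has given up 0.05 e of charge at the transition state.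

What does it cost to reach this geometry? Here the level is M06-2X/def2-TZVP//B3LYP-D3(BJ)/def2-SVP in the gas phase, energies are told in electronic energy and a barrier is measured from the separated molecules, save where something else is named. The electronic distortion energy of partner A at B3LYP-D3(BJ)/def2-SVP in the gas phase, 19.2 kcal/mol, is larger than that of partner B, 8.8 kcal/mol. Against that cost stands an electronic interaction energy of -16.0 kcal/mol between the two distorted partners at the transition state at B3LYP-D3(BJ)/def2-SVP in the gas phase. For the frontier orbitals, the gap from the HOMO of partner A to the LUMO of partner B at B3LYP-D3(BJ)/def2-SVP, 5.7 eV, and the gap from the HOMO of partner B to the LUMO of partner A at B3LYP-D3(BJ)/def2-SVP, 5.9 eV, are about the same.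

How high is the step? The reaction as a whole comes out with a reaction energy of -69.0 kcal/mol between the separate, relaxed molecules of the two sides, in electronic energy at M06-2X/def2-TZVP//B3LYP-D3(BJ)/def2-SVP in the gas phase. One figure for the climb is a barrier of 11.9 kcal/mol above the separated molecules, in electronic energy at B3LYP-D3(BJ)/def2-SVP in the gas phase. Another figure for it is a barrier of 22.0 kcal/mol above the separated molecules, in electronic energy at M06-2X/def2-TZVP//B3LYP-D3(BJ)/def2-SVP in the gas phase. The blind forecast of 25.5 kcal/mol for the barrier in electronic energy above the separated molecules at M06-2X/def2-TZVP//B3LYP-D3(BJ)/def2-SVP in the gas phase lies 3.5 kcal/mol over the calculated value.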